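Could you walk me through `c1(CS(=O)(=O)c2[nH]c3c(cc(OC)cc3)n2)[c:1](c(c(C)cn1)OC)[O-:8].[CH3:3][Cl:5]>>Cc1cnc(CS(=O)(c2[nH]c3ccc(OC)cc3n2)=O)[c:1](c1OC)[O:8][CH3:3].[Cl-:5]`: how high is its barrier, and how long are the changing bonds at the saddle point?

Let us take it slowly. Seeing only these structures, the forecaster pictured a backside attack of O8 on C3 with Cl5 leaving.

In kind, the step is a displacement of halide from an alkyl halide by an aryloxide.

Now read the drawing itself. The substrate carries a formal negative charge on O8, and O8 is bonded to C1 of a pyridine ring. That ring also bears a methoxy group and a methyl group, and a methylene and a sulfonyl group link it to a benzimidazole. Of the drawn bonds, O8-C3 forms and C3-Cl5 breaks.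

With that in front of us, we return to the forecaster's reasoning. The forecaster judged the oxygen anion to be a weak nucleophile because its charge should spread into the pyridine ring. It reasoned that the neighbouring sulfonyl group would draw off further density. The forecaster argued that a simple alkoxide would react with almost no central barrier, whereas this stabilised anion should meet a real one. It reasoned that the extra stabilisation should put the barrier above that of a plain phenoxide. The forecaster concluded that the lost contacts between ion and dipole should push it up further.

On the geometry, the forecaster reasoned that the carbon-chlorine bond would have to stretch far before the delocalised oxygen could bind firmly. It expected the forming oxygen-carbon bond to stay well above its final length.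

Now for the numbers. The energies and structures are those of a neural network potential, OrbMol v2. To fix the terms, barriers start from the complex of the two partners, as gas-phase free energy (low modes treated after Grimme, at 298 K and 1 atm), unless said otherwise.

The step has a 20.3 kcal/mol barrier, and the blind guess of 22.0 kcal/mol for the barrier was 1.7 kcal/mol too high. The barrier comes from one starting conformer.

Next we look at the bonds around the methyl carbon. Charges and Wiberg bond orders were taken from GFN2-xTB. The calculation sets an O8-C3 bond order of 0.48 at the transition state beside a C3-Cl5 bond order of 0.38, and a C1-O8 bond order of 1.24 belongs with them.

Now the lengths, one bond at a time. For the oxygen side we read O8-C3 at 1.43 Å at the product end and O8-C3 at 1.89 Å at the saddle point. The forecast of 1.92 Å for O8-C3 turned out 0.03 Å too long.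

The chloride side remains. Here the optimised structures have a C3-Cl5 distance of 1.81 Å at the path's start and C3-Cl5 at 2.36 Å at the saddle point. The guess of 2.21 Å for C3-Cl5 turned out 0.15 Å too short. The potential imitates ωB97M-V with def2-TZVPD.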